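Let us put on the board what the forecaster could see, and what not. It had the two drawn molecules, the product, the list of bonds that change, and the method to be used; it had no number from any calculation. We start from the same place. Partner A is `[O-:3][N+:4]#[C:9]C(F)(F)F`, which bears O3, N4 and C9, and partner B is `C[C:2](C)=[CH:7]Cl`, which bears C2 and C7. In partner A the trifluoromethyl group sits on C9, and C9, N4 and O3 stand in a row, with a formal positive charge on N4 and a formal negative charge on O3. In partner B the carbon C2 carries two methyl groups, and C7 carries a hydrogen and a chlorine. The product is a five-membered ring. To get there, C9-C2 forms and O3-C7 forms, C2-C7 drops to a single bond, and C9-N4 drops from a triple to a double bond.

Now the reasoning from the structures alone. The forecaster reasoned that the trifluoromethyl group should make C9 the electrophilic end of its molecule. It thought that the methyl groups would make the alkene the nucleophilic partner, and that C7 would be its most nucleophilic carbon. Since this path sends C9 to C2 and the oxygen to C7, the forecaster judged the pairing to be electronically mismatched. It expected that mismatch to push the barrier above that of a matched case, and it expected the two methyl groups facing the trifluoromethyl-bearing carbon to add to the cost. The forecaster argued that bringing two molecules together would cost translational and rotational freedom as well. On the geometry, the forecaster pictured the two methyl groups keeping C9 at a distance, so it expected C9-C2 to be the longer of the two contacts. It expected the oxygen to have come closer to C7. Both contacts should still be beyond a formed single bond, and from that the forecaster concluded that the saddle point would sit in the middle of the path.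

We turn to the optimised saddle point, where the reacting atoms form a ring of five atoms, and we begin with the carbon-carbon contact. The structure has C9-C2 at 2.19 Å at the transition state, against C9-C2 at 1.52 Å at the product end of the path. On this distance, the blind forecast of 2.32 Å for C9-C2 at the transition state came out 0.13 Å too long, which counts as a hit. The oxygen contact comes next on the board: we find O3-C7 at 2.43 Å, and in the finished ring O3-C7 at 1.41 Å at the product end of the path. The blind forecast of 2.22 Å for O3-C7 at the transition state came out 0.21 Å too short. The guess that C9-C2 would be the longer contact does not hold: at the transition state it is the shorter.

How far have the bonds come at this point? A word on terms before we answer: by bond order is meant the Wiberg bond order in the IAO basis, by charge the IAO charge, at B3LYP-D3(BJ)/def2-SVP. In those terms C9-C2 has made 32% of its change in bond order at the transition state, and O3-C7 has made 20% of its change in bond order. We can write beneath them that on average the two forming bonds stand at 26% of their change in bond order. As for where the saddle point lies on the path, the blind forecast that the transition state would be central does not hold: the saddle point is early.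

What remains is the height of the climb. Our convention: energies are given in free energy (harmonic, 1 M) at ωB97M-V/def2-TZVP//B3LYP-D3(BJ)/def2-SVP in the gas phase, unless something else is named, and a barrier is counted from the separated molecules. We take the two molecules apart on the board and write down what each part costs. The 20.1 kcal/mol of electronic energy to distort partner A, the 7.6 kcal/mol of electronic energy to distort partner B and the electronic interaction energy of -17.9 kcal/mol between them add up to the barrier of 9.8 kcal/mol in electronic energy above the separated molecules at B3LYP-D3(BJ)/def2-SVP in the gas phase. In free energy the cycloaddition has a barrier of 28.9 kcal/mol in free energy (harmonic, 1 M) above the separated molecules at ωB97M-V/def2-TZVP//B3LYP-D3(BJ)/def2-SVP in the gas phase. Set against that number, the blind forecast of 26.0 kcal/mol for the barrier in free energy (harmonic, 1 M) above the separated molecules at ωB97M-V/def2-TZVP//B3LYP-D3(BJ)/def2-SVP in the gas phase came out 2.9 kcal/mol too low.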